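In `Cl[C:9]1=[C:6](C2CCC2)[CH2:7][C:4](=[O:1])[CH2:5]1` the five-membered ring holds a chlorine on C9 and a cyclobutyl group on C6, the two carbons of its ring double bond. C5 and C7, each a methylene carbon, flank the carbonyl carbon C4, which bears O1. The step as drawn is `Cl[C:9]1=[C:6](C2CCC2)[CH2:7][C:4](=[O:1])[CH2:5]1>>[O+:1]#[C-:4].Cl[C:9](=[CH2:5])[C:6](C1CCC1)=[CH2:7]`.

The step drawn here, read from left to right, is a cheletropic loss of carbon monoxide from a cyclic ketone to a diene.

What are the two molecules on the product side? One is carbon monoxide, `[C-:4]#[O+:1]`, made up of C4 and O1. The other is the diene `[CH2:5]=[C:9](Cl)[C:6](=[CH2:7])C1CCC1`, an open chain that runs C5, C9, C6, C7.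

Which bonds are gone? C5-C4 breaks and C7-C4 breaks. As drawn, these two bonds are not alike: C5 is joined to the chlorine-bearing C9, and C7 to the cyclobutyl-bearing C6.

Which bonds are new? No pair of atoms is joined on the product side that was apart in the ring. The changes among the remaining bonds are changes of drawn order. C5-C9 rises to a double bond, C6-C7 rises to a double bond, and C9-C6 drops to a single bond. C4-O1 is drawn as a triple bond in the product, with a positive formal charge on O1 and a negative one on C4.

Both levels are run on one set of geometries, from B3LYP-D3(BJ)/def2-SVP; all energies are electronic energies in the gas phase; a reaction energy is the difference between the separate, relaxed molecules of the two sides. For this step the calculation gives a reaction energy of 24.9 kcal/mol at M06-2X/def2-TZVP and of 26.6 kcal/mol at ωB97M-V/def2-TZVP: a shift of +1.7 kcal/mol. In this class, with 454 steps counted, the same change of level shifts the reaction energy by +1.8 kcal/mol in the median, by +1.0 kcal/mol to +2.6 kcal/mol in eight of ten; this step, one of those counted, lies inside that span. For a further step in this class, the estimate of the reaction energy at ωB97M-V/def2-TZVP is the value at M06-2X/def2-TZVP plus 1.8 kcal/mol, usually to within 0.8 kcal/mol, as far as that span reaches from the median; the margin is on the shift between the two levels alone, not on how accurate either level is. On this step: 24.9 kcal/mol plus 1.8 kcal/mol gives 26.7 kcal/mol, against 26.6 kcal/mol at ωB97M-V/def2-TZVP, a gap of 0.1 kcal/mol, inside the margin.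

How often such an estimate holds was counted on some computed cases of the class; for further cases it may hold less often.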